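Look first at what is drawn, class: `C/[C:1](C1CCCC1)=[S+:5]\[O-:7].CC(=O)[C:9]#[CH:3]>>CC(=O)[C:9]1=[CH:3][O:7][S:5][C@:1]1(C)C1CCCC1`. What sits on the reacting atoms? C1 carries a methyl group and a cyclopentyl group, and it is double-bonded to S5. S5 bears the formal plus charge and is joined to O7, which bears the formal minus charge. On the other partner, C9 carries an acetyl group, while C3 is the terminal alkyne carbon with its hydrogen.

As drawn, from left to right, this step is a 1,3-dipolar cycloaddition of a sulfine (a thiocarbonyl oxide) to an alkyne.

Which bonds change? C1-C9 and O7-C3 are the new bonds, so a five-membered ring closes through C1, S5, O7, C3 and C9. C1-S5 drops to a single bond, and C9-C3 drops to a double bond.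

Now, what would you guess from the structures alone? The forecaster reasoned that the acetyl group would pull density from the triple bond, and it thought this electronic match should lower the barrier. Against that, the forecaster argued that the two groups on C1 would make the approach of the alkyne costly. It also judged sulfines to be only moderately reactive dipoles. For the energy of the whole step, the forecaster reasoned that replacing a triple bond and a dipole with two new single bonds and a conjugated ring double bond should be strongly downhill; it thought the weak sulfur-oxygen bond and the substituted C1 would temper this.

So how high is the barrier? First the convention: unless something else is named, an energy here is an electronic energy at ωB97M-V/def2-TZVP on geometries from B3LYP-D3(BJ)/def2-SVP in the gas phase, and a barrier is counted from the separated molecules. For this step the calculation finds a barrier in electronic energy above the separated molecules at ωB97M-V/def2-TZVP//B3LYP-D3(BJ)/def2-SVP in the gas phase that comes to 16.3 kcal/mol. The blind forecast of 18.0 kcal/mol for the barrier in electronic energy above the separated molecules at ωB97M-V/def2-TZVP//B3LYP-D3(BJ)/def2-SVP in the gas phase was 1.7 kcal/mol too high, which counts as a hit.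

But from where do you start counting? Count a second way and you meet a barrier in electronic energy above the complex of the two partners at ωB97M-V/def2-TZVP//B3LYP-D3(BJ)/def2-SVP in the gas phase that comes to 23.8 kcal/mol. Counted from the complex of the two partners the barrier in electronic energy at B3LYP-D3(BJ)/def2-SVP in the gas phase is 11.3 kcal/mol higher than counted from the separated molecules. Keep basis-set superposition in mind: with a double-zeta basis, partners that sit close use each other's basis functions, so the complex and the saddle point both come out a few kcal/mol too low relative to the separated molecules.

What happens if you keep the structures and change the method? With the saddle point and the minima on both sides kept as optimised at B3LYP-D3(BJ)/def2-SVP, the barrier in electronic energy above the separated molecules in the gas phase comes to 3.7 kcal/mol at B3LYP-D3(BJ)/def2-SVP, 3.9 kcal/mol at B3LYP-D3(BJ)/6-31G(d), 10.4 kcal/mol at M06-2X/6-311+G(d,p), 11.8 kcal/mol at PBE0-D3(BJ)/def2-TZVP and 16.3 kcal/mol at ωB97M-V/def2-TZVP. In electronic energy in the gas phase, the change from B3LYP-D3(BJ)/def2-SVP to B3LYP-D3(BJ)/6-31G(d)//B3LYP-D3(BJ)/def2-SVP moves the barrier, counted from the separated molecules, by 0.2 kcal/mol, which counts as about the same. Next, in electronic energy in the gas phase, the change from B3LYP-D3(BJ)/def2-SVP to M06-2X/6-311+G(d,p)//B3LYP-D3(BJ)/def2-SVP raises the barrier, counted from the separated molecules, by 6.7 kcal/mol. Then, in electronic energy in the gas phase, the change from B3LYP-D3(BJ)/def2-SVP to PBE0-D3(BJ)/def2-TZVP//B3LYP-D3(BJ)/def2-SVP raises the barrier, counted from the separated molecules, by 8.1 kcal/mol.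

And where does the step lead? The step has a -56.7 kcal/mol reaction energy in electronic energy between the minima at the two ends of the path at B3LYP-D3(BJ)/def2-SVP in the gas phase. The path closes with a -47.3 kcal/mol reaction energy in electronic energy between the minima at the two ends of the path at ωB97M-V/def2-TZVP//B3LYP-D3(BJ)/def2-SVP in the gas phase. The calculation also reports a -58.1 kcal/mol reaction energy in electronic energy between the separate, relaxed molecules of the two sides at ωB97M-V/def2-TZVP//B3LYP-D3(BJ)/def2-SVP in the gas phase. The blind forecast of -38.0 kcal/mol for the reaction energy in electronic energy between the separate, relaxed molecules of the two sides at ωB97M-V/def2-TZVP//B3LYP-D3(BJ)/def2-SVP in the gas phase was 20.1 kcal/mol too high.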